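The phenyl member: `CS[C@@H]1C[C@:3]2(c3ccccc3)[N:9]=[CH:2][C@H:5]1[N:8]=[N:1]2>>CS[C@@H]1C[C:3](c2ccccc2)=[N:9][CH:2]=[CH:5]1.[N:8]#[N:1]`. The methyl member: `CS[C@@H]1C[C@:3]2(C)[N:9]=[CH:2][C@H:5]1[N:8]=[N:1]2>>CS[C@@H]1C[C:3](C)=[N:9][CH:2]=[CH:5]1.[N:8]#[N:1]`. As drawn, from left to right, either reaction is a retro-Diels-Alder loss of dinitrogen from the bridged adduct of an azine and an alkene or allene.

The two reactants differ at one position: C3 bears a phenyl group in the phenyl member and a methyl group in the methyl member. The rest of the two drawings is alike. Each reactant is a bicycle with C3 and C5 as bridgeheads, joined by three bridges of two atoms each. One bridge is the nitrogen pair N1 and N8, linked by a double bond. The second is N9 and C2, also linked by a double bond, with N9 bonded to C3 and C2 bonded to C5. The third is a methylene carbon on C3 and, bonded to C5, a ring carbon that carries a methylsulfanyl group. In both reactions, two bonds break, C3-N1 and N8-C5, and these are the two bonds that tie the nitrogen pair to the bridgeheads. N1 and N8 leave as dinitrogen, with N1-N8 rising to a triple bond. In the ring that remains, C3-N9 rises to a double bond, C5-C2 rises to a double bond, and C2-N9 drops to a single bond. The varied group is attached directly to C3, which is a bridgehead and one end of the breaking bond C3-N1. The organic product is a six-membered ring with N9 as its sole nitrogen; C3 still carries the phenyl or methyl group, and the methylsulfanyl group stays on its ring carbon.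

Both kinds of energy rest on the geometries computed at B3LYP-D3(BJ)/def2-SVP, and the harmonic frequencies are computed there too; no lower barrier is named where the two lie within 1.0 kcal/mol; every barrier below is computed at B3LYP-D3(BJ)/def2-SVP in the gas phase; both members' barriers are counted from the reactant at its lowest located minimum; a free energy here means 298.15 K and an ideal gas at 1 atm for every molecule. For the phenyl member the barrier in electronic energy is 5.3 kcal/mol, for the methyl member it is 6.0 kcal/mol; with 0.7 kcal/mol between the two, the barriers are too close to call. The phenyl member's barrier stands at 3.3 kcal/mol and the methyl member's at 4.4 kcal/mol in free energy; the phenyl member's is the lower by 1.1 kcal/mol. The phenyl member's barrier moves by -2.0 kcal/mol from electronic energy to free energy, the methyl member's by -1.6 kcal/mol; taken as the methyl member's barrier less the phenyl member's, the gap is +0.7 kcal/mol in electronic energy and +1.1 kcal/mol in free energy, a move of 0.4 kcal/mol. With 416 pairs of 385 reactions of this class counted, barriers move by 2.2 kcal/mol in the median, gaps by 0.1 kcal/mol, each taken without its sign; in eight of ten pairs the gap moves by 0.3 kcal/mol at most; of the 71 pairs with a called gap in electronic energy the order is the same in free energy for 44, the other way round for none and too close to call for 27; the class's count takes in this pair too. Should a further pair of this class come up, what the gap is in electronic energy serves as the estimate in free energy, and eight of ten stay within 0.3 kcal/mol of that; a barrier by itself moves by 2.2 kcal/mol in the median, at least twice as far as a gap (0.1 kcal/mol); these numbers are on the change of the kind of energy alone, not on how true the harmonic treatment is. For this pair the gap's move is 0.4 kcal/mol: beyond the 0.3 kcal/mol that covers eight cases of ten; the order of the two is too close to call in electronic energy and called in free energy, with the phenyl member the lower.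

How often such an estimate holds was counted on some computed cases of the class; for further cases it may hold less often.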